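A: The bonds come straight off the drawing, `FC(F)(F)/[CH:8]=[CH:6]/CCC/[CH:3]=[CH:7]/[C:2](F)=[CH2:4]>>FC(F)(F)[C@@H:8]1[CH2:4][C:2](F)=[CH:7][C@@H:3]2CCC[C@H:6]21`. C4-C8 and C3-C6 form. C8-C6, C4-C2 and C7-C3 each drop to a single bond, and C2-C7 rises to a double bond. The trifluoromethyl group stands on C8, the fluorine on C2, and a chain of three methylene groups links C6 to C3.

B: What class of step is that, as drawn?

A: As drawn, from left to right, this step is an intramolecular Diels-Alder reaction.

B: How high is its barrier, then? And which number do you mean by "the barrier": which kind of energy, counted from where?

A: Let me fix the convention: unless something else is named, barriers are counted from the reactant at its lowest located minimum and given in electronic energy, in the gas phase, at ωB97M-V/def2-TZVP//B3LYP-D3(BJ)/def2-SVP. The calculation gives a 28.2 kcal/mol barrier at ωB97M-V/def2-TZVP//B3LYP-D3(BJ)/def2-SVP in the gas phase, in electronic energy, above the reactant at its lowest located minimum.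

B: That is the bare electronic energy. Where does the barrier stand once zero-point energy comes in?

A: With that term included, the step has a 28.6 kcal/mol barrier at ωB97M-V/def2-TZVP//B3LYP-D3(BJ)/def2-SVP in the gas phase, in electronic energy with zero-point energy, above the reactant at its lowest located minimum. As a shift, the barrier, counted from the reactant at its lowest located minimum, moves by 0.4 kcal/mol when electronic energy with zero-point energy takes the place of electronic energy at B3LYP-D3(BJ)/def2-SVP in the gas phase: the two values count as about the same.

B: And the enthalpy of activation: what is that quantity?

A: It is the heat taken up at constant pressure on passing from the reactant to the saddle point. For this step the computed value is a 27.3 kcal/mol barrier at ωB97M-V/def2-TZVP//B3LYP-D3(BJ)/def2-SVP in the gas phase, in enthalpy, above the reactant at its lowest located minimum. As a shift, the barrier, counted from the reactant at its lowest located minimum, moves by 0.9 kcal/mol when enthalpy takes the place of electronic energy at B3LYP-D3(BJ)/def2-SVP in the gas phase: the two values count as about the same.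

B: Free energy next?

A: The harmonic treatment yields a 32.4 kcal/mol barrier at ωB97M-V/def2-TZVP//B3LYP-D3(BJ)/def2-SVP in the gas phase, in free energy (harmonic, 1 atm), above the reactant at its lowest located minimum. As a shift, the barrier, counted from the reactant at its lowest located minimum, rises by 4.2 kcal/mol when free energy (harmonic, 1 atm) takes the place of electronic energy at B3LYP-D3(BJ)/def2-SVP in the gas phase.

B: What do the low modes after Grimme make of it?

A: That treatment yields a 30.9 kcal/mol barrier at ωB97M-V/def2-TZVP//B3LYP-D3(BJ)/def2-SVP in the gas phase, in free energy (low modes after Grimme, 1 atm), above the reactant at its lowest located minimum. Here the barrier, counted from the reactant at its lowest located minimum, rises by 2.7 kcal/mol when free energy (low modes after Grimme, 1 atm) takes the place of electronic energy at B3LYP-D3(BJ)/def2-SVP in the gas phase.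

B: And the standard state, with the molar one in place of the atmosphere?

A: The harmonic treatment now stands at a 32.4 kcal/mol barrier at ωB97M-V/def2-TZVP//B3LYP-D3(BJ)/def2-SVP in the gas phase, in free energy (harmonic, 1 M), above the reactant at its lowest located minimum. The Grimme treatment stands at a 30.9 kcal/mol barrier at ωB97M-V/def2-TZVP//B3LYP-D3(BJ)/def2-SVP in the gas phase, in free energy (low modes after Grimme, 1 M), above the reactant at its lowest located minimum.

B: All of these start from the reactant at its lowest located minimum. Is there a second starting point?

A: The minimum at the reactant end of the path is a starting point of its own. Counted from there, the calculation has a 25.4 kcal/mol barrier at ωB97M-V/def2-TZVP//B3LYP-D3(BJ)/def2-SVP in the gas phase, in electronic energy, above the minimum at the reactant end of the path.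

B: Where does the step lead?

A: The step has a reaction energy of -40.8 kcal/mol at ωB97M-V/def2-TZVP//B3LYP-D3(BJ)/def2-SVP in the gas phase, in electronic energy, between the minima at the two ends of the path.

B: And at the level of the geometry?

A: The step has a reaction energy of -36.8 kcal/mol at B3LYP-D3(BJ)/def2-SVP in the gas phase, in electronic energy, between the minima at the two ends of the path.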